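Notes to self on the cyanate shift. What the forecaster could see: the two drawn structures, the bonds that change, and the kind of number that was wanted. What it could not see: any length, any bond order, any energy from the calculation.

The structures first. The reactant is `O=[N+]([O-])c1ccc([C@@H:9]([CH:6]=[CH2:5])[O:8][C:7]#[N:4])cc1` and the product is `O=[N+]([O-])c1ccc(/[CH:9]=[CH:6]/[CH2:5][N:4]=[C:7]=[O:8])cc1`. C9 carries the nitrophenyl ring, the vinyl group and the cyanate oxygen O8. The cyanate runs from O8 through C7 to N4. In the product N4 sits on the methylene carbon C5. N4-C5 forms. O8-C9 breaks. C9-C6 and C7-O8 rise to double bonds, C6-C5 drops to a single bond, and N4-C7 drops from a triple to a double bond. The reacting atoms are N4, C5, C6, C9, O8 and C7, and at the transition state they form a ring of six atoms.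

Now the forecast, retold briefly. The forecaster reasoned that the shift goes through this ring with no intermediate. It reasoned that the isocyanate is a strong sink, so the transition state should not be late. The forecaster thought that the cyanate oxygen leaves readily and that the benzylic position of C9 assists the cleavage. The nitro group was expected to do nothing for cationic character at C9, and its effect on the barrier was expected to be small. On geometry, the forecaster pictured O8-C9 as stretched past a normal single bond but not yet gone. It expected N4-C5 to be somewhat longer than that, since nitrogen should approach the terminal carbon from a greater distance. The forecaster judged that breaking would run slightly ahead of forming, and it concluded that the overall balance should make the transition state central.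

On to the optimised structures, geometry before energy. The breaking bond starts as O8-C9 measuring 1.47 Å at the reactant end of the path, and the saddle point has O8-C9 measuring 1.98 Å at the transition state. The forecast of 2.05 Å for O8-C9 is 0.07 Å longer than the calculated value and counts as a hit. The other end of the ring is the contact from nitrogen to the methylene carbon, and there the saddle point has N4-C5 measuring 2.65 Å. For this distance, the forecast of 2.20 Å for N4-C5 is 0.45 Å shorter than the calculated value. For reference, the finished bond is N4-C5 measuring 1.44 Å at the product end of the path.

How far have the bonds come at that point? A convention is needed here: charges are IAO charges and bond orders are Wiberg bond orders in the IAO basis, at B3LYP-D3(BJ)/def2-SVP. The saddle point shows O8-C9 with a bond order of 0.38 at the transition state and N4-C5 with a bond order of 0.11. Counted as progress, O8-C9 has covered 56% of the way to its product bond order, while N4-C5 has covered 11% of the way to its product bond order. Across both, the two forming and breaking bonds have made 33% of their change in bond order on average. The bonds inside the ring that only change order stand as C9-C6 with a bond order of 1.26 and C6-C5 with a bond order of 1.70. On the cyanate side there are C7-O8 with a bond order of 1.45 and N4-C7 with a bond order of 2.46. The sequence along the path: along the path N4-C5 lags behind O8-C9, and along the path the bonds change in one stage. Where the saddle point lies on the path: the blind forecast that the transition state would be central does not hold: this is an early transition state.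

Energies come at the end. Convention for them: energies are given in electronic energy at B3LYP-D3(BJ)/def2-TZVP//B3LYP-D3(BJ)/def2-SVP in the gas phase, unless something else is named, and a barrier is counted from the minimum at the reactant end of the path. The two minima are joined by a reaction energy of -33.6 kcal/mol in electronic energy between the minima at the two ends of the path at B3LYP-D3(BJ)/def2-TZVP//B3LYP-D3(BJ)/def2-SVP in the gas phase. How high is the climb, and how does it depend on the functional? In the single points, keeping the structures of the saddle point and of the minima on both sides as B3LYP-D3(BJ)/def2-SVP gave them, the barrier in electronic energy above the minimum at the reactant end of the path in the gas phase is 10.2 kcal/mol at B3LYP-D3(BJ)/def2-SVP, 15.6 kcal/mol at ωB97M-V/def2-TZVP, 14.7 kcal/mol at ωB97X-D/6-311+G(d,p), 14.9 kcal/mol at ωB97X-D/def2-TZVP and 7.8 kcal/mol at B3LYP-D3(BJ)/def2-TZVP. The blind forecast of 23.0 kcal/mol for the barrier in electronic energy above the minimum at the reactant end of the path at B3LYP-D3(BJ)/def2-TZVP//B3LYP-D3(BJ)/def2-SVP in the gas phase lies 15.2 kcal/mol over the calculated value.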